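In the reaction `C/[N+:4]([CH2-:6])=[CH:3]\C#N.CN(C)[CH:7]=[CH2:9]>>CN(C)[C@@H:7]1[C@@H:3](C#N)[N:4](C)[CH2:6][CH2:9]1`, a cyano group sits on C3, a methyl group on the neighbouring N4, and a dimethylamino group on C7, while C6 and C9 are methylene ends. As drawn, from left to right, this step is a 1,3-dipolar cycloaddition of an azomethine ylide to an alkene. The left side holds two molecules. The ylide `[CH2-:6]/[N+:4](C)=[CH:3]/C#N` is built on the three-atom chain C3, N4, C6, with a double bond from C3 to N4, a formal positive charge on N4 and a formal negative charge on C6. The alkene `[CH2:9]=[CH:7]N(C)C` has its double bond between C7 and C9. The right side holds one neutral molecule, `CN(C)[C@H:7]1[CH2:9][CH2:6][N:4](C)[C@@H:3]1C#N`, a saturated five-membered ring with one nitrogen in it. Two bonds are new: C3-C7 joins the carbon bearing the cyano group to the carbon bearing the dimethylamino group, and C6-C9 joins the two methylene ends. C7-C9 drops to a single bond, and the carbon-nitrogen double bond of the ylide also ends as a single bond. N4 is a neutral amine nitrogen with three carbon neighbours: C3, C6 and its methyl group. C3 and C7 each bear one hydrogen and are drawn with a defined configuration in the product. Each reaction energy is taken between the separate, relaxed molecules of the two sides; one set of geometries, optimised at B3LYP-D3(BJ)/def2-SVP, serves both levels; the energies are electronic, in the gas phase. For this step the calculation gives a reaction energy of -54.8 kcal/mol at M06-2X/def2-TZVP and of -59.7 kcal/mol at ωB97M-V/def2-TZVP: a shift of -4.9 kcal/mol. Over 449 counted steps of this class, the same change of level shifts the reaction energy by -4.5 kcal/mol in the median, by -5.3 kcal/mol to -3.6 kcal/mol in eight of ten; among those counted, this step lies inside that span. For a further step in this class, the class's rule gives its reaction energy at ωB97M-V/def2-TZVP as the one at M06-2X/def2-TZVP less 4.5 kcal/mol, with a margin of 0.9 kcal/mol (how far the span above reaches from its median); such a margin covers the move from one level to the other and says nothing of the error left at the second. For this step the rule yields -54.8 kcal/mol less 4.5 kcal/mol, that is -59.3 kcal/mol; the value computed at ωB97M-V/def2-TZVP is -59.7 kcal/mol; 0.4 kcal/mol apart, inside the margin.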